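The starting molecule is a formate ester whose ester oxygen sits on a carbon that also carries an amino group and an ethyl group: `C[CH2:1][CH:6](N)[O:2][CH:5]=O>>N[CH:6]=[O:2].C[CH2:1][CH:5]=O`. It falls apart into formamide and propanal. In the drawing C1-C5 forms, C6-C1 breaks and C5-O2 breaks, and the reacting atoms make a ring of four at the transition state. In the calculation at the product end of the path the product molecules lie side by side in one complex.

Reactant end of the path, transition state, product end: in that order, the Wiberg orders (IAO basis, at B3LYP-D3(BJ)/def2-SVP) of the bonds that change: C1-C5 0.01, 0.42, 1.02; C6-C1 0.98, 0.28, 0.00; C5-O2 1.14, 0.69, 0.00; C6-O2 0.85, 1.12, 1.72.

C6-C1 joins the methylene of the ethyl group to the carbon bearing the amino group, and C5-O2 is the ester link from the formyl carbon to oxygen. In the computed path, among the bonds that form or break the one furthest along at the transition state is C6-C1, which breaks, at 71% of its change in bond order; the one least far along is C5-O2, which breaks, at 40%. Over the bonds that form or break (C1-C5, C6-C1 and C5-O2), and not over those that only change their order, the synchronicity at the transition state comes to 0.80; at 1 all of them would have gone through the same share of their change in bond order.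

The IAO charges on the labelled atoms, at B3LYP-D3(BJ)/def2-SVP, in e, again at the reactant end of the path, the transition state and the product end: C1 -0.25, -0.40, -0.28; C6 0.19, 0.30, 0.32; O2 -0.35, -0.41, -0.49; C5 0.40, 0.34, 0.30.

C1 is the methylene carbon of the ethyl group, the atom that changes its partner from the amino-bearing carbon to the formyl carbon. For this atom, at the transition state C1 is more negative than at the reactant end of the path, by 0.15 e, and than at the product end, by 0.12 e. C6 is the carbon that holds the amino group and the ester oxygen and ends up as the carbonyl carbon of formamide. According to the calculation, the largest shift toward positive charge among the labelled atoms on the way to the transition state is C6's: 0.11 e.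

The Wiberg orders of an atom's own changing bonds, summed at the reactant end of the path, then at the transition state, then at the product end: C1 (C1-C5 and C6-C1): 0.99, 0.70, 1.02, with its lowest value at the transition state; C6 (C6-C1 and C6-O2): 1.83, 1.40, 1.72, with its lowest value at the transition state. Of every 100 labelled atoms, in the steps computed for this set as this one was, that have two or more changing bonds and are more negative at the transition state than at either end of the path, the sum of these bonds' orders is lowest at the transition state, by 0.10 or more against both ends, in 95, neither lowest nor highest by that much in 5, and highest in 0; C1 is one of the 95 with the lowest sum at the transition state.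

For this transfer of the ethyl group onto the formyl carbon the calculation gives a 74.8 kcal/mol barrier in electronic energy above the minimum at the reactant end of the path at ωB97M-V/def2-TZVP//B3LYP-D3(BJ)/def2-SVP in the gas phase.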